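How high is the barrier of the step `O=C[C@H]1[C@H](C(F)(F)F)[C@@H:4]2[C:9](=O)[O:1][C@H:3]1[CH:5]=[CH:2]2>>O=[C:9]=[O:1].O=C[C@H]1[C@H](C(F)(F)F)[CH:4]=[CH:2][CH:5]=[CH:3]1`, and what does that number depend on? The answer begins with the structures. The trifluoromethyl group sits on the ring carbon bonded to C4, and the formyl group sits on the ring carbon bonded to C3. C3 carries O1, C4 carries the carbonyl carbon C9, and O1 and C9 are bonded to each other. A lactone bridge spans a six-membered carbon ring. The drawn ring double bond joins C5 and C2.

The step drawn here, read from left to right, is a retro-Diels-Alder loss of carbon dioxide from the bicyclic adduct of a 2-pyrone and an alkene.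

Reading across the arrow, C4-C9 breaks and C3-O1 breaks. C4-C2 rises to a double bond, C5-C3 rises to a double bond, and C2-C5 drops to a single bond. O1-C9 rises to a double bond in the carbon dioxide that leaves.

The forecaster reasoned that the formyl and trifluoromethyl groups would affect the barrier only slightly because they would lie outside the reacting array. It thought that this loss of carbon dioxide would need moderate heating. The forecaster expected a strongly exothermic step because the products would be carbon dioxide with its two strong double bonds and a conjugated diene. It reasoned that opening the bicyclic bridge would add to this gain.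

The setting, unless another is named: electronic energy, ωB97M-V/def2-TZVP//B3LYP-D3(BJ)/def2-SVP, the gas phase, with a barrier measured from the reactant at its lowest located minimum. For this step the calculation finds a barrier of 40.0 kcal/mol above the reactant at its lowest located minimum, in electronic energy at ωB97M-V/def2-TZVP//B3LYP-D3(BJ)/def2-SVP in the gas phase. The blind forecast of 28.0 kcal/mol for the barrier in electronic energy above the reactant at its lowest located minimum at ωB97M-V/def2-TZVP//B3LYP-D3(BJ)/def2-SVP in the gas phase was 12.0 kcal/mol too low.

Other levels on the same geometries come next. One set of structures, the saddle point and the minima on both sides as optimised at B3LYP-D3(BJ)/def2-SVP, gives a barrier in electronic energy above the reactant at its lowest located minimum in the gas phase of 32.9 kcal/mol at B3LYP-D3(BJ)/def2-SVP, 42.0 kcal/mol at M06-2X/6-31G(d), 36.7 kcal/mol at PBE0-D3(BJ)/def2-TZVP, 37.6 kcal/mol at ωB97X-D/6-311+G(d,p) and 40.0 kcal/mol at ωB97M-V/def2-TZVP. Set against the level of the geometries, going from B3LYP-D3(BJ)/def2-SVP to M06-2X/6-31G(d)//B3LYP-D3(BJ)/def2-SVP, in electronic energy in the gas phase, raises the barrier, counted from the reactant at its lowest located minimum, by 9.1 kcal/mol. Likewise, going from B3LYP-D3(BJ)/def2-SVP to PBE0-D3(BJ)/def2-TZVP//B3LYP-D3(BJ)/def2-SVP, in electronic energy in the gas phase, raises the barrier, counted from the reactant at its lowest located minimum, by 3.8 kcal/mol. In the same way, going from B3LYP-D3(BJ)/def2-SVP to ωB97X-D/6-311+G(d,p)//B3LYP-D3(BJ)/def2-SVP, in electronic energy in the gas phase, raises the barrier, counted from the reactant at its lowest located minimum, by 4.7 kcal/mol.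

The step ends in a reaction energy that comes to -6.7 kcal/mol between the minima at the two ends of the path, in electronic energy at ωB97M-V/def2-TZVP//B3LYP-D3(BJ)/def2-SVP in the gas phase. The same path gives a reaction energy that comes to -9.9 kcal/mol between the minima at the two ends of the path, in electronic energy at B3LYP-D3(BJ)/def2-SVP in the gas phase. Full separation gives a reaction energy that comes to -4.0 kcal/mol between the separate, relaxed molecules of the two sides, in electronic energy at ωB97M-V/def2-TZVP//B3LYP-D3(BJ)/def2-SVP in the gas phase. The blind forecast of -18.0 kcal/mol for the reaction energy in electronic energy between the separate, relaxed molecules of the two sides at ωB97M-V/def2-TZVP//B3LYP-D3(BJ)/def2-SVP in the gas phase was 14.0 kcal/mol too low.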